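`C[C:7](C)=[C:9]=O.C[Si](C)(C)[C:1]#[CH:6]>>C[Si](C)(C)[C:1]1=[CH:6][C:9](=O)[C:7]1(C)C`

`C[C:7](C)=[C:9]=O.Cl[C:1]#[CH:6]>>C[C:7]1(C)[C:9](=O)[CH:6]=[C:1]1Cl`

Read from left to right, both reactions drawn here are of one class: each is a [2+2] cycloaddition of a ketene with an alkyne to a cyclobutenone.

A single group separates the two drawings: in the trimethylsilyl member the alkyne carbon C1 carries a silicon atom with three methyl groups, and in the chloro member C1 carries a chlorine atom. The ketene is the same molecule in both reactions: C7 carries two methyl groups and is double-bonded to C9, and C9 is double-bonded to oxygen. In each alkyne, C1 is triple-bonded to C6, and C6 carries one hydrogen. Two bonds form in each reaction: C7-C1 and C9-C6. C7-C9 drops to a single bond, and C6-C1 drops to a double bond. No atom leaves either reaction. The changed group sits directly on C1, an atom that receives one of the new bonds. Each product is a cyclobutenone, a four-membered ring of carbon atoms. Going round that ring, C7 holds the two methyl groups, C9 is the ketone carbon, C6 keeps its hydrogen, and C1 holds the trimethylsilyl group or the chlorine.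

Every barrier below is an electronic energy at B3LYP-D3(BJ)/def2-SVP; the geometries come from the gas phase for both media; which barrier is the lower is said only for gaps over 1.0 kcal/mol; for either member a barrier is the height above the separated molecules. The trimethylsilyl member's barrier stands at 16.9 kcal/mol and the chloro member's at 21.0 kcal/mol in the gas phase; the gap is 4.1 kcal/mol, and the lower barrier is the trimethylsilyl member's. For the trimethylsilyl member the barrier in a conductor-like polarizable continuum model of toluene is 16.3 kcal/mol, for the chloro member it is 20.0 kcal/mol: the two lie 3.7 kcal/mol apart, and the trimethylsilyl member has the lower barrier. Between the gas phase and the conductor-like model of toluene the two barriers move by -0.6 kcal/mol (the trimethylsilyl member) and -1.0 kcal/mol (the chloro member); the chloro member's barrier less the trimethylsilyl member's makes a gap of +4.1 kcal/mol before the change and of +3.7 kcal/mol after, a move of 0.4 kcal/mol. Over 66 counted pairs, made of 59 reactions of this class, a gap moves by 0.3 kcal/mol in the median where a barrier moves by 0.8 kcal/mol (sizes alone), and by 0.8 kcal/mol or less in eight pairs of ten; the order that is called in the gas phase, in 57 pairs, stands in the conductor-like model of toluene in 56, is turned round in none and is too close to call in 1; this pair is among those counted. As for a further pair of this class, the estimate of the gap in the conductor-like model of toluene is the gap in the gas phase, to within 0.8 kcal/mol in eight cases of ten; against a gap's 0.3 kcal/mol, a barrier's own median move is 0.8 kcal/mol: twice as much or more; how true the continuum model is lies outside these numbers. This pair's gap moves by 0.4 kcal/mol, within the allowance of 0.8 kcal/mol; and the order stands: the lower barrier is the trimethylsilyl member's in the gas phase and in the conductor-like model of toluene.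

How often such an estimate holds was counted on some computed cases of the class; for further cases it may hold less often.

Outside that comparison, on the same geometries, the more reliable ωB97M-V/def2-TZVP gives gas-phase barriers of 23.9 kcal/mol for the trimethylsilyl member and 29.7 kcal/mol for the chloro member.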